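`C/[C:9](CC#N)=[S+:2]\[O-:7].COC(=O)[CH:3]=[CH2:8]>>COC(=O)[C@H:3]1[O:7][S:2][C@:9](C)(CC#N)[CH2:8]1`

`COC/[C:9](C)=[S+:2]/[O-:7].COC(=O)[CH:3]=[CH2:8]>>COC[C@@:9]1(C)[S:2][O:7][C@H:3](C(=O)OC)[CH2:8]1`

Each of the two reactions drawn here, read from left to right, is a 1,3-dipolar cycloaddition of a sulfine (a thiocarbonyl oxide) to an alkene.

The single change between the two structures lies on C9: the cyanomethyl member carries a cyanomethyl group there, and the methoxymethyl member carries a methoxymethyl group. In each sulfine, C9 also bears a methyl group and is double-bonded to S2, and S2 is joined to O7; the drawing places a formal positive charge on S2 and a formal negative charge on O7. The alkene in both members is methyl acrylate, whose double bond joins C3, the carbon bearing the methyl ester group, to the terminal methylene carbon C8. In both reactions two bonds form, C9-C8 and O7-C3, while C9-S2 and C8-C3 each drop to a single bond. The changed group is bonded directly to C9, an atom that gains a bond. Each product is a saturated five-membered ring, neutral as drawn, with its atoms in the order C3, O7, S2, C9, C8. In it, C3 keeps the ester group and one hydrogen, C8 is a ring methylene, and C9 holds the methyl group and the changed group. C3 and C9 are stereocentres in both products.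

The two barriers have one kind of zero: the separated molecules; electronic energy and the gas phase hold for every barrier here; which barrier is the lower is said only for gaps over 1.0 kcal/mol; both levels are asked on one set of geometries, optimised at B3LYP-D3(BJ)/def2-SVP.

The cyanomethyl member's barrier stands at 10.1 kcal/mol and the methoxymethyl member's at 9.0 kcal/mol at B3LYP-D3(BJ)/def2-SVP: the methoxymethyl member has the lower one, by 1.1 kcal/mol.

At ωB97M-V/def2-TZVP the barrier is 21.3 kcal/mol for the cyanomethyl member and 21.1 kcal/mol for the methoxymethyl member; the gap, 0.2 kcal/mol, is too close to call.

From B3LYP-D3(BJ)/def2-SVP to ωB97M-V/def2-TZVP the cyanomethyl member's barrier moves by +11.2 kcal/mol and the methoxymethyl member's by +12.1 kcal/mol; with its sign, as the methoxymethyl member's barrier less the cyanomethyl member's, the gap reads -1.1 kcal/mol and then -0.2 kcal/mol: a move of 0.9 kcal/mol.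

Across 436 counted pairs of 356 reactions in this class, the sizes of the moves have these medians: 11.6 kcal/mol for a barrier, 0.7 kcal/mol for a gap; for eight of ten gaps the move is 1.1 kcal/mol or less; among the 297 pairs with a called gap at B3LYP-D3(BJ)/def2-SVP the order is the same at ωB97M-V/def2-TZVP for 249, the other way round for none and too close to call for 48; this pair is among those counted.

With a further pair of the class in view, the gap at ωB97M-V/def2-TZVP is estimated as the gap at B3LYP-D3(BJ)/def2-SVP, plus or minus 1.1 kcal/mol in eight cases of ten; a barrier by itself moves by 11.6 kcal/mol in the median, at least twice as far as a gap (0.7 kcal/mol); the 1.1 kcal/mol comes from the spread of the gaps' moves and holds nothing of the error of either level.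

Worked on this pair: a move of 0.9 kcal/mol, within the 1.1 kcal/mol that eight of ten keep; the methoxymethyl member has the lower barrier at B3LYP-D3(BJ)/def2-SVP; at ωB97M-V/def2-TZVP the two are too close to call.

How often such an estimate holds was counted on some computed cases of the class; for further cases it may hold less often.

Each member's transition state is the exo one; the endo paths are not compared here.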